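Look at the two drawn structures before anything else. Partner A is `N#C[C:6]#[N+:4][O-:9]`, which bears N4, C6 and O9, and partner B is `C[C:3](C)=[CH:1]Cl`, which bears C1 and C3. In `N#C[C:6]#[N+:4][O-:9]` a cyano group sits on C6, and the formal charges stand on N4 and O9. In `C[C:3](C)=[CH:1]Cl` two methyl groups sit on C3, while C1 carries a chlorine and a hydrogen.

Which bonds have to change to reach `C[C:3]1(C)[C:6](C#N)=[N:4][O:9][C@@H:1]1Cl`? C6-C3 forms and O9-C1 forms, so a ring closes. C3-C1 drops to a single bond, and C6-N4 drops from a triple to a double bond.

How close have the reacting atoms come at the saddle point? There they form a ring of five atoms, and the optimised structure has C6-C3 at 2.20 Å and O9-C1 at 2.40 Å at the transition state. For scale, the finished ring shows a C6-C3 distance of 1.52 Å at the product end of the path and an O9-C1 distance of 1.41 Å.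

Do the two new bonds keep pace with each other? One convention is needed here: the charges are IAO charges and the bond orders are of Wiberg's kind, in the IAO basis. Now the comparison: the bond order of O9-C1 at the transition state, 0.20, is smaller than that of C6-C3, 0.29. As for the sequence, along the path O9-C1 lags behind C6-C3. Is there a stop on the way? In the calculation the path has a single stage, and the saddle point is early.

Which partner gives electrons to which? You can read that from the frontier orbitals: the gap from the HOMO of partner B to the LUMO of partner A at B3LYP-D3(BJ)/def2-SVP, 4.2 eV, is smaller than the gap from the HOMO of partner A to the LUMO of partner B at B3LYP-D3(BJ)/def2-SVP, 8.6 eV.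

Now you want energies, and you need to know how they are counted: barriers are counted from the complex of the two partners; unless something else is named they are given in free energy (harmonic, 1 atm), in the gas phase, at B3LYP-D3(BJ)/def2-SVP. What does it cost to bend each partner into shape? On this point the electronic distortion energy of partner A at B3LYP-D3(BJ)/def2-SVP in the gas phase, 22.2 kcal/mol, is larger than that of partner B, 7.2 kcal/mol. Against that cost stands an electronic interaction energy of -17.3 kcal/mol between the two distorted partners at the transition state at B3LYP-D3(BJ)/def2-SVP in the gas phase.

How high is the climb, and does the answer depend on the method? Here keeping the structures of the saddle point and of the minima on both sides as B3LYP-D3(BJ)/def2-SVP gave them, the barrier in free energy (harmonic, 1 atm) above the complex of the two partners in the gas phase is 20.9 kcal/mol at B3LYP-D3(BJ)/def2-SVP, 24.2 kcal/mol at M06-2X/6-311+G(d,p), 25.8 kcal/mol at M06-2X/def2-TZVP and 20.9 kcal/mol at PBE0-D3(BJ)/def2-TZVP. And where does the step end? The computed path closes with a reaction energy of -27.8 kcal/mol in free energy (harmonic, 1 atm) between the minima at the two ends of the path at B3LYP-D3(BJ)/def2-SVP in the gas phase. On the same geometries the more reliable ωB97M-V/def2-TZVP puts this step's reaction energy about 11 kcal/mol lower than B3LYP-D3(BJ)/def2-SVP does, which would make it about -39 kcal/mol in free energy.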